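The forecaster could see the structures and the bonds that change, but no number of the calculation. The step as drawn is `COC[C:8]1=[CH:2][C@@H:6](C)[S:3](=O)(=O)[CH2:1]1>>COC[C:8](/[CH:2]=[CH:6]\C)=[CH2:1].O=[S:3]=O`. The step drawn here, read from left to right, is a cheletropic loss of sulfur dioxide from a 3-sulfolene to a diene.

The reactant is a five-membered cyclic sulfone. S3 sits between C1 and C6, and C8 and C2 share the ring double bond. C6 bears a methyl group, C1 is a methylene carbon, and C8 bears the methoxymethyl group. C6-S3 and C1-S3 break, and sulfur dioxide leaves. C6-C2 and C8-C1 rise to double bonds, while C2-C8 drops to a single bond.

The forecaster reasoned that a secondary carbon such as C6 would have the weaker bond to sulfur. It reasoned that radical or carbanionic character should also be better stabilised at C6 than at C1, though it was mistaken about the carbanion, which a methyl group tends to destabilise. The C6-S3 bond was thus expected to stretch noticeably further than C1-S3 at the transition state. The forecaster pictured both bonds stretched past their normal values, with the more substituted side the longer. For the barrier, the forecaster reasoned that the stability of the leaving sulfur dioxide should make a thermal process feasible, but that stretching two bonds to sulfur at once should still cost real energy. The forecaster expected a mildly endothermic step in enthalpy with entropy doing the driving, and it concluded that the transition state should sit midway along the path and be central.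

The path has a single stage, and the optimised structure on it carries a single imaginary frequency of 327i cm-1. Along the path the calculation has a C6-S3 distance of 1.86 Å at the reactant end of the path and a C6-S3 distance of 2.42 Å at the transition state. The forecast of 2.55 Å for C6-S3 came out 0.13 Å too long, which counts as a hit. The other bond to sulfur shows a C1-S3 distance of 1.84 Å at the reactant end of the path and a C1-S3 distance of 2.27 Å at the transition state. The forecast of 2.35 Å for C1-S3 came out 0.08 Å too long, which counts as a hit. Side by side, C6-S3 at the transition state, 2.42 Å, is longer than C1-S3, 2.27 Å.

The energy of the step comes next. Barriers are counted from the reactant at its lowest located minimum; unless something else is named they are given in enthalpy, in the gas phase, at ωB97M-V/def2-TZVP//B3LYP-D3(BJ)/def2-SVP. The whole step carries a reaction energy in enthalpy between the separate, relaxed molecules of the two sides at ωB97M-V/def2-TZVP//B3LYP-D3(BJ)/def2-SVP in the gas phase that comes to 19.5 kcal/mol. For the climb itself, the barrier in enthalpy above the reactant at its lowest located minimum in the gas phase, always with the saddle point and the minima on both sides as optimised at B3LYP-D3(BJ)/def2-SVP, comes to 19.3 kcal/mol at B3LYP-D3(BJ)/def2-SVP, 30.5 kcal/mol at M06-2X/6-31G(d), 27.2 kcal/mol at PBE0-D3(BJ)/def2-SVP, 34.4 kcal/mol at PBE0-D3(BJ)/def2-TZVP and 35.8 kcal/mol at ωB97M-V/def2-TZVP. The blind forecast of 34.0 kcal/mol for the barrier in enthalpy above the reactant at its lowest located minimum at ωB97M-V/def2-TZVP//B3LYP-D3(BJ)/def2-SVP in the gas phase came out 1.8 kcal/mol too low, which counts as a hit.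

The electronic picture needs one convention: by bond order is meant the Wiberg bond order in the IAO basis, by charge the IAO charge, at B3LYP-D3(BJ)/def2-SVP. At sulfur the calculation has C6-S3 with a bond order of 0.29 at the transition state and C1-S3 with a bond order of 0.37. Along the four carbons of the forming diene stand C6-C2 with a bond order of 1.38, C8-C1 with a bond order of 1.34 and C2-C8 with a bond order of 1.46. The sulfur atom goes from S3 with a charge of 1.90 e at the reactant end of the path to S3 with a charge of 1.49 e at the transition state.

How far the step has come is the remaining question. C6-S3 has made 64% of its change in bond order, and C1-S3 has made 51% of its change in bond order. On average the two breaking bonds stand at 58% of their change in bond order, with a synchronicity of 0.88 at the transition state. The blind forecast that the transition state would be central holds: the transition state is central.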